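The structures of `C/[N+:10]([CH2-:8])=[CH:1]/[C:7](C)=[O:3].C1COC([C:4]#[CH:2])O1>>C[N:10]1[CH2:8][C:4](C2OCCO2)=[CH:2][C@@H:1]1[C:7](C)=[O:3]` show which groups stand at the reacting atoms. In `[CH2-:8]/[N+:10](C)=[CH:1]\[C:7](C)=[O:3]`, N10 bears a methyl group and is bonded to C8, an unsubstituted methylene end, and to C1, which carries one hydrogen and an acetyl group built around C7 and O3. In `[CH:2]#[C:4]C1OCCO1`, the alkyne has a hydrogen on C2, while C4 carries a dioxolane ring. Two bonds form, C1-C2 and C8-C4, and N10, C8, C4, C2 and C1 close a five-membered ring in `C[C:7](=[O:3])[C@H:1]1[CH:2]=[C:4](C2OCCO2)[CH2:8][N:10]1C`, where C2-C4 is drawn as a double bond and C1-N10 has dropped from a double to a single bond. The step drawn here, read from left to right, is a 1,3-dipolar cycloaddition of an azomethine ylide to an alkyne.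

The saddle point and the minima on both sides were optimised at B3LYP-D3(BJ)/def2-SVP, and every other level here is a single point on those geometries. The transition state is s-cis, with the carbonyl oxygen O3 on the same side of its bond to C1 as the double bond to N10. How high is the barrier at each level, and what reaction energy belongs to each?

Here the level is B3LYP-D3(BJ)/def2-SVP in the gas phase, energies are told in electronic energy and a barrier is measured from the complex of the two partners, save where something else is named. The calculation gives a barrier of 8.9 kcal/mol in electronic energy above the complex of the two partners at B3LYP-D3(BJ)/def2-SVP in the gas phase. A first single point yields a barrier of 11.7 kcal/mol in electronic energy above the complex of the two partners at B3LYP/def2-SVP//B3LYP-D3(BJ)/def2-SVP in the gas phase. A second yields a barrier of 6.7 kcal/mol in electronic energy above the complex of the two partners at PBE0-D3(BJ)/def2-SVP//B3LYP-D3(BJ)/def2-SVP in the gas phase. One method with two basis sets comes next, with a barrier of 8.8 kcal/mol in electronic energy above the complex of the two partners at M06-2X/6-31G(d)//B3LYP-D3(BJ)/def2-SVP in the gas phase. Its partner gives a barrier of 9.8 kcal/mol in electronic energy above the complex of the two partners at M06-2X/6-311+G(d,p)//B3LYP-D3(BJ)/def2-SVP in the gas phase. The series closes with a barrier of 11.6 kcal/mol in electronic energy above the complex of the two partners at ωB97X-D/def2-TZVP//B3LYP-D3(BJ)/def2-SVP in the gas phase.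

Now the reaction energies. The optimised structures give a reaction energy that comes to -60.1 kcal/mol in electronic energy between the minima at the two ends of the path at B3LYP-D3(BJ)/def2-SVP in the gas phase. The first two single points yield a reaction energy that comes to -59.5 kcal/mol in electronic energy between the minima at the two ends of the path at B3LYP/def2-SVP//B3LYP-D3(BJ)/def2-SVP in the gas phase and a reaction energy that comes to -71.1 kcal/mol in electronic energy between the minima at the two ends of the path at PBE0-D3(BJ)/def2-SVP//B3LYP-D3(BJ)/def2-SVP in the gas phase. The pair on one method brings a reaction energy that comes to -66.5 kcal/mol in electronic energy between the minima at the two ends of the path at M06-2X/6-31G(d)//B3LYP-D3(BJ)/def2-SVP in the gas phase and a reaction energy that comes to -60.9 kcal/mol in electronic energy between the minima at the two ends of the path at M06-2X/6-311+G(d,p)//B3LYP-D3(BJ)/def2-SVP in the gas phase. The series closes with a reaction energy that comes to -64.9 kcal/mol in electronic energy between the minima at the two ends of the path at ωB97X-D/def2-TZVP//B3LYP-D3(BJ)/def2-SVP in the gas phase.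

What separates each barrier from the one at the level of the geometry? For the first single point, at B3LYP-D3(BJ)/def2-SVP, in electronic energy, the D3(BJ) dispersion term lowers the barrier, counted from the complex of the two partners, by 2.8 kcal/mol. For the second, in electronic energy in the gas phase, the change from B3LYP-D3(BJ)/def2-SVP to PBE0-D3(BJ)/def2-SVP//B3LYP-D3(BJ)/def2-SVP lowers the barrier, counted from the complex of the two partners, by 2.2 kcal/mol. With the first basis set of the pair, in electronic energy in the gas phase, the change from B3LYP-D3(BJ)/def2-SVP to M06-2X/6-31G(d)//B3LYP-D3(BJ)/def2-SVP moves the barrier, counted from the complex of the two partners, by 0.1 kcal/mol: the two values count as about the same. With the second, in electronic energy in the gas phase, the change from B3LYP-D3(BJ)/def2-SVP to M06-2X/6-311+G(d,p)//B3LYP-D3(BJ)/def2-SVP moves the barrier, counted from the complex of the two partners, by 0.9 kcal/mol: the two values count as about the same. Finally, in electronic energy in the gas phase, the change from B3LYP-D3(BJ)/def2-SVP to ωB97X-D/def2-TZVP//B3LYP-D3(BJ)/def2-SVP raises the barrier, counted from the complex of the two partners, by 2.7 kcal/mol.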